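`[H]/N=[C:9]1/C[CH:5]=[C:8](N)[N:4]1O`

Four atoms make the ring in which the bonds change at the saddle point, C9, C5, C8 and N4, in the reaction `[H]/N=[C:9]1/C[CH:5]=[C:8](N)[N:4]1O>>[H]/N=[C:9]1/C[C@H:5]1/[C:8](N)=[N:4]/O`. A carbon-carbon bond forms, a carbon-nitrogen bond breaks, a carbon-nitrogen single bond becomes a double bond and a carbon-carbon double bond becomes a single bond: this step and the other members of its class, steps that start from one molecule, taken from two public data sets and computed anew, share this pattern of bonds. For the class it counts which bonds change and which of them share an atom, nothing else in the molecule; no member has more than 10 non-hydrogen atoms.

The reactant is a five-membered ring of four carbons and one nitrogen. N4 is that ring nitrogen: it bears a hydroxy group and is bonded to both C8 and C9. C9 carries an exocyclic imine, a double bond to a nitrogen with one hydrogen on it, and is joined to C5 through an unlabelled methylene carbon. C5 bears one hydrogen and holds the ring's double bond to C8, and C8 bears an amino group. Across the methylene carbon, C9-C5 forms. N4-C9 breaks, and the five-membered ring opens. N4-C8 rises to a double bond and C8-C5 drops to a single bond. New in the product is a three-membered carbon ring made of C9, C5 and the methylene carbon. On that ring C9 bears the imine and C5 bears a hydrogen and the open chain that starts at C8. C8 bears the amino group and the double bond to N4, and N4 bears the hydroxy group at the end of the chain.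

The two barriers told here count from the minimum at the reactant end of the path; in this class one molecule passes through the saddle point; all at B3LYP-D3(BJ)/def2-SVP in the gas phase, the geometries and harmonic frequencies too. To the electronic barrier is added the change in zero-point energy, the energy that a molecule's vibrations keep even at absolute zero. In electronic energy the barrier is 61.9 kcal/mol, with zero-point energy 58.8 kcal/mol: this step's correction comes to -3.1 kcal/mol. Among 194 steps of this class the correction runs from -3.1 kcal/mol to -1.6 kcal/mol in four cases of five, with -2.3 kcal/mol as its median; the step told here lies at the lower end of that range. The rule to carry over: electronic barrier less 2.3 kcal/mol gives the barrier with zero-point energy, within 0.8 kcal/mol for at least four in five counted steps. The rule's answer for this step is 59.6 kcal/mol, the calculated barrier 58.8 kcal/mol; they part by 0.8 kcal/mol: inside the margin.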